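Two bonds form in `CO[C:4]([CH:9]=[CH2:2])=[CH2:6].c1cncc(C[CH:8]=[O:5])c1>>CO[C:4]1=[CH:9][CH2:2][O:5][C@@H:8](Cc2cccnc2)[CH2:6]1`: C6-C8 forms between a methylene end of the diene and the aldehyde carbon, and C2-O5 forms between the remaining methylene end and the aldehyde oxygen. Every atom of both molecules stays in the product. In `[CH2:2]=[CH:9][C:4](=[CH2:6])OC` the two carbon-carbon double bonds are joined by the single bond C4-C9, and the methoxy group stands on C4. In `[O:5]=[CH:8]Cc1cccnc1` the carbonyl group C8-O5 is attached through a methylene group to a pyridine ring. C8-O5 drops to a single bond. C6-C4 and C9-C2 each drop to a single bond, and C4-C9 rises to a double bond. Counting round the product gives C4, C9, C2, O5, C8 and C6, a six-membered ring with one oxygen in it, and C8 is drawn as a stereocentre. The step drawn here, read from left to right, is a hetero-Diels-Alder reaction of a diene with a heterodienophile. The saddle point of this step is exo.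

What remains open concerns energy. How high does the saddle point stand? How much does that figure depend on the way it is computed? What happens to it once a continuum surrounds the molecules? And where does the step end? A barrier becomes a number only when its kind of energy, its zero, its level and its medium are named. What follows is electronic energy at ωB97M-V/def2-TZVP on geometries from B3LYP-D3(BJ)/def2-SVP in the gas phase, with each barrier counted from the separated molecules, wherever nothing else is named. On that convention the step carries a 21.7 kcal/mol barrier in electronic energy above the separated molecules at ωB97M-V/def2-TZVP//B3LYP-D3(BJ)/def2-SVP in the gas phase.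

The one saddle point carries several figures on the same geometries. On the geometries optimised at B3LYP-D3(BJ)/def2-SVP, the saddle point's and those of the minima on both sides, the barrier in electronic energy above the separated molecules in the gas phase comes to 16.1 kcal/mol at B3LYP-D3(BJ)/def2-SVP, 23.2 kcal/mol at B3LYP/6-31G(d), 14.6 kcal/mol at B3LYP-D3(BJ)/6-31G(d), 18.7 kcal/mol at M06-2X/6-31G(d) and 21.7 kcal/mol at ωB97M-V/def2-TZVP. Each of these figures can also be set beside the value at the level of the geometries. For one pairing, from B3LYP-D3(BJ)/def2-SVP to B3LYP/6-31G(d)//B3LYP-D3(BJ)/def2-SVP the barrier, counted from the separated molecules, rises by 7.1 kcal/mol; both barriers are in electronic energy in the gas phase. For a second, from B3LYP-D3(BJ)/def2-SVP to B3LYP-D3(BJ)/6-31G(d)//B3LYP-D3(BJ)/def2-SVP the barrier, counted from the separated molecules, falls by 1.5 kcal/mol; both barriers are in electronic energy in the gas phase. For a third, from B3LYP-D3(BJ)/def2-SVP to M06-2X/6-31G(d)//B3LYP-D3(BJ)/def2-SVP the barrier, counted from the separated molecules, rises by 2.6 kcal/mol; both barriers are in electronic energy in the gas phase.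

Last comes the medium: two solvents, each in two continuum models. For the one solvent, at B3LYP-D3(BJ)/def2-SVP, in electronic energy, a conductor-like polarizable continuum model of acetonitrile in place of the gas phase moves the barrier, counted from the separated molecules, by 0.9 kcal/mol: the two values count as about the same. With its other model, at B3LYP-D3(BJ)/def2-SVP, in electronic energy, the SMD (solvation model based on density) continuum model of acetonitrile in place of the gas phase moves the barrier, counted from the separated molecules, by 0.9 kcal/mol: the two values count as about the same. For the second solvent, at B3LYP-D3(BJ)/def2-SVP, in electronic energy, a conductor-like polarizable continuum model of toluene in place of the gas phase moves the barrier, counted from the separated molecules, by 0.5 kcal/mol: the two values count as about the same. With its other model, at B3LYP-D3(BJ)/def2-SVP, in electronic energy, the SMD (solvation model based on density) continuum model of toluene in place of the gas phase moves the barrier, counted from the separated molecules, by 0.5 kcal/mol: the two values count as about the same.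

The remaining question is where the step leads. The step has a reaction energy that comes to -18.4 kcal/mol in electronic energy between the minima at the two ends of the path at B3LYP-D3(BJ)/def2-SVP in the gas phase. The same path has a reaction energy that comes to -20.4 kcal/mol in electronic energy between the minima at the two ends of the path at ωB97M-V/def2-TZVP//B3LYP-D3(BJ)/def2-SVP in the gas phase.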